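What sits on the reacting atoms? The reaction as drawn is `C1CC1[N+:8](=[CH2:4])[O-:6].C[C:2]#[C:5]C=O>>C[C:2]1=[C:5](C=O)[O:6][N:8](C2CC2)[CH2:4]1`. On the left, C4 is a methylene end double-bonded to N8, and N8 bears the positive charge, the cyclopropyl group and O6, which bears the negative charge. Also on the left, C2 and C5 are the two ends of a triple bond: C2 carries a methyl group and C5 an aldehyde group. As drawn, from left to right, this step is a 1,3-dipolar cycloaddition of a nitrone to an alkyne. Two bonds form, C4-C2 and O6-C5, while C4-N8 drops to a single bond and C2-C5 to a double bond. The product is a five-membered ring of O6, N8, C4, C2 and C5.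

How high should the climb be? The forecaster reasoned that the aldehyde group on C5 should speed the step compared with a plain alkyne. It expected that help to stay limited, since the methyl group on C2 would add a small penalty and the nitrone would not be especially activated. What about the energy released? The forecaster reasoned that the step should release energy, since two pi bonds would give way to two sigma bonds. It expected a further gain from the carbon-carbon double bond conjugated with the aldehyde group.

What has to be fixed before any number means something? What follows is electronic energy at ωB97M-V/def2-TZVP on geometries from B3LYP-D3(BJ)/def2-SVP in the gas phase wherever nothing else is named, with each barrier counted from the separated molecules. The calculation gives a barrier of 11.1 kcal/mol in electronic energy above the separated molecules at ωB97M-V/def2-TZVP//B3LYP-D3(BJ)/def2-SVP in the gas phase. The blind forecast of 14.0 kcal/mol for the barrier in electronic energy above the separated molecules at ωB97M-V/def2-TZVP//B3LYP-D3(BJ)/def2-SVP in the gas phase came out 2.9 kcal/mol too high.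

Does the answer change with the kind of energy? Next comes a barrier of 12.8 kcal/mol in electronic energy with zero-point energy above the separated molecules at ωB97M-V/def2-TZVP//B3LYP-D3(BJ)/def2-SVP in the gas phase. Turning to enthalpy, the step shows a barrier of 12.0 kcal/mol in enthalpy above the separated molecules at ωB97M-V/def2-TZVP//B3LYP-D3(BJ)/def2-SVP in the gas phase. The free energy of activation is the gap in free energy between the saddle point and the starting molecules, the quantity that rate theory links to the speed of a step. For that quantity the saddle point stands at a barrier of 26.3 kcal/mol in free energy (harmonic, 1 atm) above the separated molecules at ωB97M-V/def2-TZVP//B3LYP-D3(BJ)/def2-SVP in the gas phase. What does the treatment of low modes do? It brings a barrier of 26.2 kcal/mol in free energy (low modes after Grimme, 1 atm) above the separated molecules at ωB97M-V/def2-TZVP//B3LYP-D3(BJ)/def2-SVP in the gas phase. And the standard state? A change of it gives a barrier of 24.4 kcal/mol in free energy (harmonic, 1 M) above the separated molecules at ωB97M-V/def2-TZVP//B3LYP-D3(BJ)/def2-SVP in the gas phase. Both changes at once give a barrier of 24.3 kcal/mol in free energy (low modes after Grimme, 1 M) above the separated molecules at ωB97M-V/def2-TZVP//B3LYP-D3(BJ)/def2-SVP in the gas phase.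

How much depends on the method used for the energy? With the saddle point and the minima on both sides kept as optimised at B3LYP-D3(BJ)/def2-SVP, the barrier in electronic energy above the separated molecules in the gas phase comes to 3.8 kcal/mol at B3LYP-D3(BJ)/def2-SVP, 2.9 kcal/mol at B3LYP-D3(BJ)/6-31G(d), 2.4 kcal/mol at PBE0-D3(BJ)/def2-SVP, 7.0 kcal/mol at ωB97X-D/def2-SVP and 11.1 kcal/mol at ωB97M-V/def2-TZVP. What does each shift amount to against the level of the geometries? Set against B3LYP-D3(BJ)/def2-SVP, B3LYP-D3(BJ)/6-31G(d)//B3LYP-D3(BJ)/def2-SVP moves the barrier, counted from the separated molecules, by 0.9 kcal/mol, which counts as about the same, both in electronic energy in the gas phase. Next, set against B3LYP-D3(BJ)/def2-SVP, PBE0-D3(BJ)/def2-SVP//B3LYP-D3(BJ)/def2-SVP lowers the barrier, counted from the separated molecules, by 1.4 kcal/mol, both in electronic energy in the gas phase. Then, set against B3LYP-D3(BJ)/def2-SVP, ωB97X-D/def2-SVP//B3LYP-D3(BJ)/def2-SVP raises the barrier, counted from the separated molecules, by 3.2 kcal/mol, both in electronic energy in the gas phase.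

Where does the step lead? The path closes with a -41.3 kcal/mol reaction energy in electronic energy between the minima at the two ends of the path at ωB97M-V/def2-TZVP//B3LYP-D3(BJ)/def2-SVP in the gas phase. The step also carries a -37.6 kcal/mol reaction energy in electronic energy between the minima at the two ends of the path at B3LYP-D3(BJ)/def2-SVP in the gas phase. The calculation finds a -51.4 kcal/mol reaction energy in electronic energy between the separate, relaxed molecules of the two sides at ωB97M-V/def2-TZVP//B3LYP-D3(BJ)/def2-SVP in the gas phase. The blind forecast of -46.0 kcal/mol for the reaction energy in electronic energy between the separate, relaxed molecules of the two sides at ωB97M-V/def2-TZVP//B3LYP-D3(BJ)/def2-SVP in the gas phase came out 5.4 kcal/mol too high.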